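`C[CH:2](/[C:8](N)=[CH:4]\[CH:7]=O)[CH3:1]`

Six atoms carry all the change in this step, and at the saddle point they close into a ring: H1, C1, C2, C8, C4 and C7. The starting material is `CC(C)/C(N)=C\C=O`, written with labels as `C[CH:2](/[C:8](N)=[CH:4]\[CH:7]=O)[CH3:1]`. C2 is the branching carbon of the isopropyl group and holds the methyl carbon C1, which bears H1. C2 is also joined to C8, the carbon with the amino group. C8 is double-bonded to C4, and C4 holds the aldehyde carbon C7.

Going round that ring, the C1-H1 bond breaks and the C7-H1 bond forms, so the hydrogen passes from the methyl group to the aldehyde carbon. The C2-C8 bond breaks and the C7-C4 bond breaks. The C2-C1 bond rises to a double bond, and C8-C4 becomes the triple bond drawn in the product. One molecule falls into three: `C=CC`, `C#CN` and `C=O`.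

The saddle point and the minima on both sides of it were optimised at B3LYP-D3(BJ)/def2-SVP; every other level named below is a single point on those geometries. How high is the climb when three bonds have to be given up for one new one? What does it cost to reach the three fragments? How much does the barrier move when the level changes?

As a convention, energies are given in electronic energy at B3LYP-D3(BJ)/def2-SVP in the gas phase, unless something else is named, and a barrier is counted from the minimum at the reactant end of the path. For the climb itself, the barrier in electronic energy above the minimum at the reactant end of the path in the gas phase, always with the saddle point and the minima on both sides as optimised at B3LYP-D3(BJ)/def2-SVP, comes to 117.2 kcal/mol at B3LYP-D3(BJ)/def2-SVP, 117.0 kcal/mol at B3LYP/def2-SVP, 122.1 kcal/mol at M06-2X/def2-TZVP and 124.2 kcal/mol at ωB97M-V/def2-TZVP.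

Next come the reaction energies. At the geometry's own level the calculation gives a reaction energy in electronic energy between the minima at the two ends of the path at B3LYP-D3(BJ)/def2-SVP in the gas phase that comes to 80.9 kcal/mol. With the dispersion term left out it gives a reaction energy in electronic energy between the minima at the two ends of the path at B3LYP/def2-SVP//B3LYP-D3(BJ)/def2-SVP in the gas phase that comes to 77.6 kcal/mol. Then comes a reaction energy in electronic energy between the minima at the two ends of the path at M06-2X/def2-TZVP//B3LYP-D3(BJ)/def2-SVP in the gas phase that comes to 74.6 kcal/mol. The fourth value is a reaction energy in electronic energy between the minima at the two ends of the path at ωB97M-V/def2-TZVP//B3LYP-D3(BJ)/def2-SVP in the gas phase that comes to 76.3 kcal/mol.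

Now the shifts of the barrier against the geometry's own level, in the same order. At B3LYP-D3(BJ)/def2-SVP, in electronic energy, the D3(BJ) dispersion term moves the barrier, counted from the minimum at the reactant end of the path, by 0.2 kcal/mol, which counts as about the same. In electronic energy in the gas phase, the change from B3LYP-D3(BJ)/def2-SVP to M06-2X/def2-TZVP//B3LYP-D3(BJ)/def2-SVP raises the barrier, counted from the minimum at the reactant end of the path, by 4.9 kcal/mol. In electronic energy in the gas phase, the change from B3LYP-D3(BJ)/def2-SVP to ωB97M-V/def2-TZVP//B3LYP-D3(BJ)/def2-SVP raises the barrier, counted from the minimum at the reactant end of the path, by 7.0 kcal/mol.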